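The structures in `CC(C)/[CH:3]=[S+:6]/[O-:7].C1COC([C:8]#[CH:2])O1>>CC(C)[C@@H:3]1[S:6][O:7][CH:2]=[C:8]1C1OCCO1` put an isopropyl group and one hydrogen on C3, which is double-bonded to S6. S6 carries the formal positive charge and O7 the formal negative charge. In the other molecule, C8 bears a five-membered ring with two oxygen atoms, attached through the ring carbon that lies between them. C2, the terminal carbon of the triple bond, bears one hydrogen. The step drawn here, read from left to right, is a 1,3-dipolar cycloaddition of a sulfine (a thiocarbonyl oxide) to an alkyne. Partner A is `CC(C)/[CH:3]=[S+:6]/[O-:7]`, which bears C3, S6 and O7, and partner B is `[CH:2]#[C:8]C1OCCO1`, which bears C2 and C8.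

Two bonds have to form, C3-C8 and O7-C2. The product holds a five-membered ring made of C3, S6, O7, C2 and C8. C3-S6 drops to a single bond, and C8-C2 drops to a double bond. S6-O7 is drawn single on both sides.

Which new bond should run ahead? The forecaster reasoned that the highest occupied orbital of the sulfine should be concentrated on C3. It concluded that C3 should lead the attack. The oxygen end was expected to lag behind, since it should form a longer bond and develop it later. The forecaster assumed that carbon-carbon bonding would dominate the early overlap. It expected C3-C8 to be further along than O7-C2 at the transition state, with O7-C2 noticeably longer. For the height of the step, the forecaster reasoned that the alkyne would lack strong activation and that the sulfine would give up its conjugation on ring closure. It also reasoned that the two new sigma bonds should count against this.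

How long are the forming bonds at the saddle point? The optimised structure, with a single imaginary frequency of 426i cm-1, has lengths of 2.27 Å for C3-C8 and 2.09 Å for O7-C2 at the transition state. The forecast of 2.15 Å for C3-C8 came out 0.12 Å too short, which counts as a hit. Turning to the oxygen end, the forecast of 2.40 Å for O7-C2 came out 0.31 Å too long.

How far has each bond come? Here, by bond order is meant the Wiberg bond order in the IAO basis, by charge the IAO charge, at B3LYP-D3(BJ)/def2-SVP. The bond order of C3-C8 at the transition state, 0.32, and that of O7-C2, 0.33, are about the same. C3-C8 stands at 32% of its change in bond order at the transition state, and O7-C2 stands at 29% of its change in bond order. The blind forecast that C3-C8 would be further along than O7-C2 at the transition state does not hold: C3-C8 and O7-C2 are about equally far along at the transition state. Along the path C3-C8 and O7-C2 change together, and the path has a single stage. The two forming bonds have made 30% of their change in bond order on average at the transition state, and the saddle point is early. The three bonds already present in the partners stand at a bond order of 1.36 for C3-S6 at the transition state, a bond order of 2.48 for C8-C2 and a bond order of 1.14 for S6-O7.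

What do the frontier orbitals of the two partners offer? Across the pair, the gap from the HOMO of partner A to the LUMO of partner B at B3LYP-D3(BJ)/def2-SVP, 7.2 eV, is larger than the gap from the HOMO of partner B to the LUMO of partner A at B3LYP-D3(BJ)/def2-SVP, 5.4 eV.

How high is the climb? Unless something else is named, an energy here is an electronic energy at ωB97M-V/def2-TZVP on geometries from B3LYP-D3(BJ)/def2-SVP in the gas phase, and a barrier is counted from the complex of the two partners. The calculation gives a barrier in electronic energy above the complex of the two partners at ωB97M-V/def2-TZVP//B3LYP-D3(BJ)/def2-SVP in the gas phase that comes to 24.4 kcal/mol. The blind forecast of 20.0 kcal/mol for the barrier in electronic energy above the complex of the two partners at ωB97M-V/def2-TZVP//B3LYP-D3(BJ)/def2-SVP in the gas phase came out 4.4 kcal/mol too low. The step ends with a reaction energy of -51.4 kcal/mol in electronic energy between the minima at the two ends of the path at ωB97M-V/def2-TZVP//B3LYP-D3(BJ)/def2-SVP in the gas phase.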